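`C[C:4](=[O:6])[CH:5]=[C:3]=[O:9].Clc1ccc([C:8]#[CH:7])cc1>>C[c:4]1[o:6][c:8](-c2ccc(Cl)cc2)[cH:7][c:3](=[O:9])[cH:5]1`

`C[C:4](=[O:6])[CH:5]=[C:3]=[O:9].FC(F)(F)[C:8]#[CH:7]>>C[c:4]1[o:6][c:8](C(F)(F)F)[cH:7][c:3](=[O:9])[cH:5]1`

Taken from left to right as drawn, the one reaction is a [4+2] cycloaddition of an alpha-oxoketene with an alkyne to a 4H-pyran-4-one and so is the other.

The two reactions differ in one group, the substituent on C8: the 4-chlorophenyl member has a 4-chlorophenyl ring there, the trifluoromethyl member a trifluoromethyl group. On the left-hand side of each reaction stand two molecules. One is the same alpha-oxoketene in both members: the carbonyl carbon C4 bears a methyl group and the oxygen O6 and is bonded to C5, and C5 is doubly bonded to the ketene carbon C3, which carries the oxygen O9. The other is a terminal alkyne, whose triple bond C8-C7 joins the substituted carbon C8 to C7, which bears hydrogen. On the right-hand side of each reaction stands one molecule, built on a six-membered ring of O6, C8, C7, C3, C5 and C4. Two bonds are new on this side: O6-C8 and C3-C7. No pair of atoms loses its bond entirely. O6-C4 drops to a single bond, C5-C3 drops to a single bond, and C8-C7 is a double bond in the ring. C4-C5 rises to a double bond. The changed group stands directly on C8, an atom whose bonds change: on the alkyne carbon on the left-hand side, on the ring carbon between O6 and C7 on the right-hand side. In the 4-chlorophenyl member, the chlorine stands para to the ring carbon bonded to C8.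

Right-hand side less left-hand side, taken between the separate, relaxed molecules of the two sides: that is either member's reaction energy; lower means more negative or less positive, and a lower member is named only where the two differ by more than 1.0 kcal/mol; only the medium changes; the reaction energies stay electronic and at B3LYP-D3(BJ)/def2-SVP; the structures of reactants and products were optimised once, in the gas phase, and both media use them.

Taken in the gas phase, the reaction energy is -64.0 kcal/mol in the 4-chlorophenyl member's case and -66.6 kcal/mol in the trifluoromethyl member's; the trifluoromethyl member's reaction energy is the lower of the two, by 2.6 kcal/mol.

The reaction energies in a conductor-like polarizable continuum model of acetonitrile are -63.5 kcal/mol (the 4-chlorophenyl member) and -65.4 kcal/mol (the trifluoromethyl member): the trifluoromethyl member is lower in reaction energy by 1.9 kcal/mol.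

The difference, the trifluoromethyl member's reaction energy less the 4-chlorophenyl member's, is what a formal exchange would cost or give: the trifluoromethyl member's reaction forwards together with the 4-chlorophenyl member's backwards.

Putting the conductor-like model of acetonitrile in place of the gas phase shifts the 4-chlorophenyl member's reaction energy by +0.5 kcal/mol and the trifluoromethyl member's by +1.2 kcal/mol; the difference reads -2.6 kcal/mol in the gas phase and -1.9 kcal/mol in the conductor-like model of acetonitrile and so changes by 0.7 kcal/mol.

Within the class (333 counted pairs from 229 reactions), this change of medium shifts a reaction energy by 0.9 kcal/mol and the difference within a pair by 0.4 kcal/mol, median sizes; in eight pairs out of ten the difference changes by at most 1.1 kcal/mol; a lower member can be named in the gas phase in 217 pairs: in the conductor-like model of acetonitrile the same member is lower in 196, the other in 1, and the call is too close in 20; that count includes this pair.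

For one more pair from the class, no correction is applied: the difference in the gas phase is taken over in the conductor-like model of acetonitrile, and eight times out of ten that misses by 1.1 kcal/mol or less; in 196 of the 217 ranked pairs the lower member stays the same; the 0.4 kcal/mol of a difference compares with 0.9 kcal/mol for a reaction energy on its own: at least double; the counts compare one setting with the other and give no verdict on the continuum model.

The rule, applied to this pair, misses by 0.7 kcal/mol, within the 1.1 kcal/mol allowed; the ranking is the same both times: the trifluoromethyl member lies lower in the gas phase and in the conductor-like model of acetonitrile.

How often such an estimate holds was counted on some computed cases of the class; for further cases it may hold less often.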